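`CCO[C:3]1=[CH:8][C:2](=O)[C@@H:4]1F`

An ethoxy group on C3 and a fluorine atom on C4 stand next to the reacting bonds in `CCO[C:3]1=[CH:8][C:2](=O)[C@@H:4]1F>>CCO/[C:3]([CH:8]=[C:2]=O)=[CH:4]/F`. The step drawn here, read from left to right, is an electrocyclic ring opening of a cyclobutenone to a vinylketene.

The reactant is a four-membered carbocycle built from C2, C3, C4 and C8. C2 is the carbonyl carbon of the ring, bonded to its oxygen and to the ring atoms C4 and C8. C3 carries the ethoxy group through the ether oxygen and is joined to C8 by the double bond of the ring, while C8 bears one hydrogen. C4 is the one saturated ring carbon: it bears the fluorine and one hydrogen, it is bonded to C2 and C3, and it is the stereocentre of the molecule as drawn. The fluorine thus stands on one end of the ring bond that is lost, and the other end of that bond is the carbonyl carbon. The step has one molecule on each side of the arrow, and reactant and product are isomers.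

C2-C4 breaks, and the ring opens there. C2-C8 rises to a double bond, C3-C4 rises to a double bond, and C8-C3 drops to a single bond. The product is an open chain with a ketene unit at one end, in which C2 bears its oxygen and its new double bond to C8. At the other end, C4 bears the fluorine and one hydrogen on the new C3-C4 double bond, and the stereocentre is gone. As drawn, the ethoxy group on C3 and the fluorine on C4 stand trans across that bond.

The geometries come from B3LYP-D3(BJ)/def2-SVP; the barriers, electronic energies in the gas phase, count from the reactant at its lowest located minimum. Between B3LYP-D3(BJ)/def2-SVP and B3LYP-D3(BJ)/def2-TZVP this step's barrier moves by -0.5 kcal/mol: from 31.8 kcal/mol to 31.3 kcal/mol. The class's own record, 578 steps computed alike: a median move of -1.3 kcal/mol, eight of ten from -2.1 kcal/mol to -0.7 kcal/mol: this step lies over the upper end of that span. What to allow for on a next step of this class computed alike: 0.8 kcal/mol around the barrier at B3LYP-D3(BJ)/def2-SVP with the class's median added, as in eight of ten or more of these steps. For this step the sum is 30.5 kcal/mol and the barrier at B3LYP-D3(BJ)/def2-TZVP 31.3 kcal/mol: 0.8 kcal/mol apart, within the allowance.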